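In `OC/[CH:5]=[CH:3]\[CH2:1][O:4][CH:8]=[CH2:2]>>OC[C@H:5]([CH2:2][CH:8]=[O:4])[CH:3]=[CH2:1]`, the bond to be made is C2-C5 and the bond to be broken is O4-C1. As drawn, from left to right, this step is a Claisen-type [3,3]-sigmatropic rearrangement of an allyl vinyl or allyl aryl ether, sulfide or amine.

What is the reactant? It is an open-chain ether, and O4 is its ether oxygen. On one side of O4 stands a vinyl group: C8 bears one hydrogen and is joined by a double bond to the methylene end C2. On the other side stands an allyl unit: the methylene carbon C1 is joined to C3, and C3 is joined by a double bond to C5.

What sits at the reacting atoms? C5 carries a hydroxymethyl group and one hydrogen, and C3 carries one hydrogen. The hydroxymethyl group and C1 are drawn cis across the C3-C5 double bond. The hydroxymethyl group is the one substituent on these atoms, as every other position on them holds hydrogen.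

Which other bonds change? C8-O4 rises to a double bond, and C1-C3 rises to a double bond. C2-C8 drops to a single bond, and C3-C5 drops to a single bond.

Which atoms make up the reacting set? They are the chain C5, C3, C1, O4, C8, C2, whose two ends are joined by the new bond. At the saddle point these atoms form a ring of six atoms, a chair.

What is new in the product? It is an open-chain aldehyde with O4 as its carbonyl oxygen, and C1 is the methylene end of a new vinyl group. C5 is a stereocentre bearing that vinyl group, the hydroxymethyl group, one hydrogen and C2.

Barriers from the reactant at its lowest located minimum, in electronic energy, in the gas phase, on geometries optimised at B3LYP-D3(BJ)/def2-SVP. 32.1 kcal/mol at B3LYP/def2-SVP, 29.0 kcal/mol at B3LYP-D3(BJ)/def2-SVP: this step's barrier moves by -3.1 kcal/mol between the two. In its class, 2,091 steps computed alike, the same change comes to -3.3 kcal/mol in the median and to between -5.2 kcal/mol and -1.6 kcal/mol in eight of ten: this step lies inside that span. The barrier at B3LYP/def2-SVP with the class's median added came within 1.9 kcal/mol of the barrier at B3LYP-D3(BJ)/def2-SVP in eight of ten or more of these steps: allow for as much on a next step of the class. Tried on this step: 28.8 kcal/mol expected, 29.0 kcal/mol found at B3LYP-D3(BJ)/def2-SVP: off by 0.2 kcal/mol, inside the allowance.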